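What could the forecaster see, and what was hidden? It saw the two drawn structures, the reactant `C[C:7](C[CH:9]=[C:8](N)N)=[O:5]` and the product `C[C:7]12C[CH:9]1[C:8](N)(N)[O:5]2`, along with the bonds that change. It saw no energy, no length and no geometry of the saddle point.

The drawings alone already say a good deal. C7 carries a methyl group and the doubly bonded O5. C8 carries two amino groups and is doubly bonded to C9. One methylene group links C7 to C9. In the product C7-C9 forms and C8-O5 forms. The first closure makes a three-membered ring, the second a four-membered ring that shares the C7-C9 edge.

How did the forecaster get from there to its guesses? The forecaster reasoned that the two amino groups would make C9 the attacking end of the alkene. It reasoned that C8 could carry positive charge while C7 would take the attack. O5 was expected to become alkoxide-like and to swing in afterwards toward C8. From this the forecaster concluded that the carbon-carbon contact should be the shorter of the two at the saddle point. The forecaster thought that giving up two double bonds for two small rings should make the product costly, so that the saddle point would look like the product. For the barrier, the forecaster argued that a four-centre closure of this kind should be expensive. It reasoned that the amino groups and the tether would take some of that cost away.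

Which distances does the saddle point really have? The calculation gives lengths of 1.56 Å for C7-C9 and 2.22 Å for C8-O5 at the transition state. What do these lengths mean as bonding? A convention is needed for that: by bond order is meant the Wiberg bond order in the IAO basis, by charge the IAO charge, at B3LYP-D3(BJ)/def2-SVP. On this scale the bond order of C7-C9 at the transition state, 0.82, is larger than that of C8-O5, 0.22. How far along is each bond? The calculation finds that C7-C9 has made 88% of its change in bond order at the transition state, while C8-O5 has made 27% of its change in bond order. Where has the charge gone? The calculation puts O5 with a charge of -0.43 e at the reactant end of the path and then O5 with a charge of -0.72 e at the transition state. Which motion carries the molecule over the top? In the calculation, of the stretching of the two forming bonds in the imaginary mode, C8-O5 makes up 92%.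

How high is the top? The convention comes before the number: what follows is electronic energy at ωB97M-V/def2-TZVP on geometries from B3LYP-D3(BJ)/def2-SVP in the gas phase wherever nothing else is named, with each barrier counted from the minimum at the reactant end of the path. The calculation gives a 47.0 kcal/mol barrier in electronic energy above the minimum at the reactant end of the path at ωB97M-V/def2-TZVP//B3LYP-D3(BJ)/def2-SVP in the gas phase.

Now the guesses, one at a time. On the carbon-carbon distance, the blind forecast of 2.02 Å for C7-C9 at the transition state came out 0.46 Å too long. On the carbon-oxygen distance, the forecast of 2.30 Å for C8-O5 came out 0.08 Å too long, which counts as a hit. On the place of the saddle point along the path, the blind forecast that the transition state would be late does not hold: the saddle point is central. On the height, the blind forecast of 39.0 kcal/mol for the barrier in electronic energy above the minimum at the reactant end of the path at ωB97M-V/def2-TZVP//B3LYP-D3(BJ)/def2-SVP in the gas phase came out 8.0 kcal/mol too low.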